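`COC(=O)[C:5]#[N+:9][N-:2]C.C1COC([C:7]#[N:3])O1`

Ring first: at the saddle point the reacting atoms form a ring of five, C5, N9, N2, C7 and N3, and the step is `COC(=O)[C:5]#[N+:9][N-:2]C.C1COC([C:7]#[N:3])O1>>COC(=O)[c:5]1[n:9][n:2](C)[c:7](C2OCCO2)[n:3]1`.

Reading the left side, for later me. In `C[N-:2][N+:9]#[C:5]C(=O)OC` the chain runs C5, N9, N2: C5 carries the ester group and is triple-bonded to N9, N9 has the formal plus charge, and N2 has the formal minus charge and carries a methyl group. In `[N:3]#[C:7]C1OCCO1` the cyano group is C7 triple-bonded to N3, and C7 hangs on the ring carbon that lies between the two oxygens of a saturated ring. On the right, in `COC(=O)[c:5]1[n:3][c:7](C2OCCO2)[n:2](C)[n:9]1`, C5 still carries the ester group, N2 the methyl group, and C7 the ring with the two oxygens. Two bonds must form: C5-N3 forms, and N2-C7 forms. C5-N9 and N3-C7, both triple as drawn on the left, are bonds of the new ring on the right.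

The step drawn here, read from left to right, is a 1,3-dipolar cycloaddition of a nitrile imine to a nitrile.

Before any energy, the setting for these notes: the level is B3LYP-D3(BJ)/def2-SVP in the gas phase and the energies are given in electronic energy, unless something else is named; a barrier is counted from the separated molecules. The saddle point and the minima on both sides were optimised at this level, and each other level below is a single point on those structures.

Open questions. How high is the barrier at the level where the saddle point was found? How far does that number differ at other levels, with the structures left as they are? How far does the reaction energy differ?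

Shifts come first, and I start with the pair that shares a functional name and differs in basis set. In the calculation, going from B3LYP-D3(BJ)/def2-SVP to B3LYP/6-31G(d)//B3LYP-D3(BJ)/def2-SVP, in electronic energy in the gas phase, raises the barrier, counted from the separated molecules, by 5.9 kcal/mol (this shift includes the effect of dropping the dispersion correction). For its partner, going from B3LYP-D3(BJ)/def2-SVP to B3LYP/def2-SVP//B3LYP-D3(BJ)/def2-SVP, in electronic energy in the gas phase, raises the barrier, counted from the separated molecules, by 6.0 kcal/mol.

Three more levels remain, each with a different functional. With the first of them, going from B3LYP-D3(BJ)/def2-SVP to M06-2X/6-311+G(d,p)//B3LYP-D3(BJ)/def2-SVP, in electronic energy in the gas phase, raises the barrier, counted from the separated molecules, by 5.2 kcal/mol. With the second, going from B3LYP-D3(BJ)/def2-SVP to PBE0-D3(BJ)/def2-TZVP//B3LYP-D3(BJ)/def2-SVP, in electronic energy in the gas phase, raises the barrier, counted from the separated molecules, by 3.2 kcal/mol. With the third, going from B3LYP-D3(BJ)/def2-SVP to ωB97X-D/6-311+G(d,p)//B3LYP-D3(BJ)/def2-SVP, in electronic energy in the gas phase, raises the barrier, counted from the separated molecules, by 5.5 kcal/mol.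

Now the barriers themselves, in the same order of levels, with the geometry's own level at the head. As computed, keeping the structures of the saddle point and of the minima on both sides as B3LYP-D3(BJ)/def2-SVP gave them, the barrier in electronic energy above the separated molecules in the gas phase is 2.5 kcal/mol at B3LYP-D3(BJ)/def2-SVP, 8.4 kcal/mol at B3LYP/6-31G(d), 8.5 kcal/mol at B3LYP/def2-SVP, 7.7 kcal/mol at M06-2X/6-311+G(d,p), 5.7 kcal/mol at PBE0-D3(BJ)/def2-TZVP and 8.0 kcal/mol at ωB97X-D/6-311+G(d,p).

The other end of the step comes next, the product against the separated molecules, again in the same order. The geometry's own level opens with a reaction energy in electronic energy between the separate, relaxed molecules of the two sides at B3LYP-D3(BJ)/def2-SVP in the gas phase that comes to -87.4 kcal/mol. The first of the pair carries a reaction energy in electronic energy between the separate, relaxed molecules of the two sides at B3LYP/6-31G(d)//B3LYP-D3(BJ)/def2-SVP in the gas phase that comes to -79.1 kcal/mol. Its partner carries a reaction energy in electronic energy between the separate, relaxed molecules of the two sides at B3LYP/def2-SVP//B3LYP-D3(BJ)/def2-SVP in the gas phase that comes to -81.2 kcal/mol. Among the three remaining levels, the calculation opens with a reaction energy in electronic energy between the separate, relaxed molecules of the two sides at M06-2X/6-311+G(d,p)//B3LYP-D3(BJ)/def2-SVP in the gas phase that comes to -88.6 kcal/mol. Next comes a reaction energy in electronic energy between the separate, relaxed molecules of the two sides at PBE0-D3(BJ)/def2-TZVP//B3LYP-D3(BJ)/def2-SVP in the gas phase that comes to -90.0 kcal/mol. Closing the order stands a reaction energy in electronic energy between the separate, relaxed molecules of the two sides at ωB97X-D/6-311+G(d,p)//B3LYP-D3(BJ)/def2-SVP in the gas phase that comes to -89.3 kcal/mol.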